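`C/[N+:2]([CH2-:9])=[CH:1]\[C:8](C)=O.C/[CH:4]=[CH:3]\CC#N`

What does exchanging the acetyl group on C1 of the dipole for an ethyl group do to the barrier of this ring closure and to its transition state?

The answer begins with the structures. The acetyl member is drawn as `C/[N+:2]([CH2-:9])=[CH:1]\[C:8](C)=O.C/[CH:4]=[CH:3]\CC#N>>C[N:2]1[CH2:9][C@@H:3](CC#N)[C@@H:4](C)[C@H:1]1[C:8](C)=O`, and the ethyl member as `CC/[CH:1]=[N+:2](\C)[CH2-:9].C/[CH:4]=[CH:3]\CC#N>>CC[C@H:1]1[N:2](C)[CH2:9][C@@H:3](CC#N)[C@H:4]1C`. Both use the alkene `C/[CH:4]=[CH:3]\CC#N`, with a methyl group on C4 and a cyanomethyl group on C3. In both dipoles N2 carries a methyl group and C9 is a methylene end. Two bonds form, C1-C4 and C9-C3, and a ring of five atoms closes. C4-C3 drops to a single bond, and so does C1-N2. The group that varies stands directly on C1, an atom that gains a bond, and C9 stands two bonds from C1, through N2. In the acetyl member the atom joined to C1 is the carbonyl carbon C8.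

This leaves several open questions. How high is each barrier? Which forming bond responds to the exchange, the one at C1 or the one at C9? How far has each bond come at the transition state, and how evenly?

For the energies, unless something else is named, barriers are counted from the separated molecules and given in electronic energy, in the gas phase, at ωB97M-V/def2-TZVP//B3LYP-D3(BJ)/def2-SVP. In the calculation, from the acetyl member to the ethyl member the barrier in electronic energy above the separated molecules at ωB97M-V/def2-TZVP//B3LYP-D3(BJ)/def2-SVP in the gas phase goes down by 7.9 kcal/mol, from 3.3 kcal/mol to -4.6 kcal/mol.

The transition state of the acetyl member is endo, with its carbonyl group turned s-cis to the reacting C1-N2 double bond, and that of the ethyl member is endo. Start with the bond at the atom that carries the group: C1-C4 at the transition state of the acetyl member, 2.49 Å, and that bond at the transition state of the ethyl member, 2.49 Å, are about the same. Next, at the other end of the dipole, C9-C3 at the transition state of the acetyl member, 2.23 Å, is shorter than that bond at the transition state of the ethyl member, 2.54 Å. Now each member on its own. In the optimised structures, C9-C3 at the transition state of the acetyl member, 2.23 Å, is shorter than C1-C4, 2.49 Å, while C9-C3 at the transition state of the ethyl member, 2.54 Å, is longer than C1-C4, 2.49 Å.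

How far have the two bonds come? For this question, bond orders are Wiberg bond orders in the IAO basis, at B3LYP-D3(BJ)/def2-SVP. The computed shares are plain: the mean share of their change in bond order that the two forming bonds have made at the transition state of the acetyl member, 32%, is larger than that at the transition state of the ethyl member, 19%. On the position along the path, the transition state is early in both members.

How evenly do the two bonds change? The calculation finds that the synchronicity at the transition state of the acetyl member, 0.84, is smaller than that at the transition state of the ethyl member, 0.99, and at the transition state of the ethyl member, C1-C4 and C9-C3 are about equally far along.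

Where does the step end? For the ring as drawn, the reaction energy in electronic energy between the separate, relaxed molecules of the two sides at ωB97M-V/def2-TZVP//B3LYP-D3(BJ)/def2-SVP in the gas phase for the ethyl member, -78.5 kcal/mol, is lower than that for the acetyl member, -61.1 kcal/mol. The barrier also has a second reading: the barrier in electronic energy above the separated molecules at B3LYP-D3(BJ)/def2-SVP in the gas phase for the ethyl member, -8.1 kcal/mol, is lower than that for the acetyl member, -0.7 kcal/mol.

Does the share of bond change made at the transition state go along with the barrier here?

In this pair the lower barrier in electronic energy above the separated molecules at ωB97M-V/def2-TZVP//B3LYP-D3(BJ)/def2-SVP in the gas phase goes with the smaller mean share of their change in bond order that the two forming bonds have made at the transition state.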